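Take the bonds that have to be made and broken in `CC(C)(Br)[C:1]#[CH:8].C1CO[BH:3]O1>>CC(C)(Br)/[CH:1]=[CH:8]/[B:3]1OCCO1`: C8-B3 and C1-H3 form, B3-H3 breaks. C8-C1 is drawn triple on the left and double on the right. C8 is the terminal alkyne carbon and carries one hydrogen, and C1 is joined to the carbon bearing the bromine and two methyl groups. The boron stands in a five-membered ring with two oxygens and two carbons. As drawn, from left to right, this step is a hydroboration of an alkyne by a free monomeric borane, boron and hydrogen adding to one side over four centres.

What is open here? How high is the barrier of this one saddle point, and what number do you get when you change the kind of energy or the place you count from? Let us fix a convention: energies are given in electronic energy at ωB97M-V/def2-TZVP//B3LYP-D3(BJ)/def2-SVP in the gas phase and a barrier is counted from the separated molecules, unless something else is named. What is the barrier on that convention? The calculation finds a 32.2 kcal/mol barrier at ωB97M-V/def2-TZVP//B3LYP-D3(BJ)/def2-SVP in the gas phase, in electronic energy, above the separated molecules.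

Now walk through the kinds of energy, one at a time. With zero-point energy you have a 32.0 kcal/mol barrier at ωB97M-V/def2-TZVP//B3LYP-D3(BJ)/def2-SVP in the gas phase, in electronic energy with zero-point energy, above the separated molecules. Enthalpy comes next, with a 31.6 kcal/mol barrier at ωB97M-V/def2-TZVP//B3LYP-D3(BJ)/def2-SVP in the gas phase, in enthalpy, above the separated molecules. And free energy? Here you meet a 44.3 kcal/mol barrier at ωB97M-V/def2-TZVP//B3LYP-D3(BJ)/def2-SVP in the gas phase, in free energy (harmonic, 1 atm), above the separated molecules. With low modes after Grimme you read a 44.9 kcal/mol barrier at ωB97M-V/def2-TZVP//B3LYP-D3(BJ)/def2-SVP in the gas phase, in free energy (low modes after Grimme, 1 atm), above the separated molecules. The standard state of a free energy for dissolved species is the reference concentration at which each species is counted. Switch the standard state, and the harmonic treatment stands at a 42.4 kcal/mol barrier at ωB97M-V/def2-TZVP//B3LYP-D3(BJ)/def2-SVP in the gas phase, in free energy (harmonic, 1 M), above the separated molecules. The treatment of low modes after Grimme then stands at a 43.0 kcal/mol barrier at ωB97M-V/def2-TZVP//B3LYP-D3(BJ)/def2-SVP in the gas phase, in free energy (low modes after Grimme, 1 M), above the separated molecules.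

Where do you start the count? Two partners offer two zeros: the separated molecules, our count until now, and the complex that they form. From the complex you get a 36.4 kcal/mol barrier at ωB97M-V/def2-TZVP//B3LYP-D3(BJ)/def2-SVP in the gas phase, in electronic energy, above the complex of the two partners. Free energy from the same zero gives a 37.9 kcal/mol barrier at ωB97M-V/def2-TZVP//B3LYP-D3(BJ)/def2-SVP in the gas phase, in free energy (harmonic, 1 atm), above the complex of the two partners. How far apart do the two zeros lie? Counted from the complex of the two partners the barrier in electronic energy at B3LYP-D3(BJ)/def2-SVP in the gas phase is 6.4 kcal/mol higher than counted from the separated molecules. Keep basis-set superposition in mind: with a double-zeta basis, partners that sit close use each other's basis functions, so the complex and the saddle point both come out a few kcal/mol too low relative to the separated molecules.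

Where does the step lead? The calculation gives a -47.5 kcal/mol reaction energy at B3LYP-D3(BJ)/def2-SVP in the gas phase, in electronic energy, between the minima at the two ends of the path. Then comes a -46.9 kcal/mol reaction energy at ωB97M-V/def2-TZVP//B3LYP-D3(BJ)/def2-SVP in the gas phase, in electronic energy, between the minima at the two ends of the path.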